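`CC(C)C[C:7]1=[C:1](Cl)[CH2:2][N:9]=[N:3][CH2:8]1`

I start with the ring and what hangs on it. C1 carries a chlorine atom. C7 carries an isobutyl group. C1 and C7 are joined by the ring double bond. C2 is a methylene carbon next to C1, and C8 is a methylene carbon next to C7. C2 is bonded to N9, C8 is bonded to N3, and N9 and N3 are joined by a double bond. The ring has six atoms. So the chlorine and the isobutyl group sit on the two alkene carbons, and each of those carbons has a neighbouring methylene that holds a nitrogen.

Here is the step as drawn: `CC(C)C[C:7]1=[C:1](Cl)[CH2:2][N:9]=[N:3][CH2:8]1>>CC(C)C[C:7]([C:1](Cl)=[CH2:2])=[CH2:8].[N:9]#[N:3]`. As drawn, from left to right, this step is a retro-Diels-Alder loss of dinitrogen from a 3,6-dihydropyridazine to a diene.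

Now I list what has to change. C2-N9 breaks. C8-N3 breaks. C2-C1 rises to a double bond. C7-C8 rises to a double bond. C1-C7 drops to a single bond. N3-N9 rises to a triple bond. That leaves a free dinitrogen molecule and an open chain, with the chlorine still on C1 and the isobutyl group still on C7.

Before I open any number, I set down what one would expect from these structures. The forecaster reasoned that the step should release a great deal of energy, since dinitrogen would leave and a conjugated diene would form. It reasoned that such a driving force should put the transition state early. The forecaster argued from orbital symmetry that the step should be concerted and run in one stage through one transition state. The two scissions might still differ slightly. The forecaster reasoned that chlorine on C1 should favour the incipient pi bond to C2. The forecaster judged the alkyl group on C7 to be a weaker perturbation. The forecaster concluded that C2-N9 should change before C8-N3. The forecaster reasoned that the ring double bond should make the loss of dinitrogen easier than in a saturated ring. The forecaster guessed one figure for the barrier.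

I walk the path from the reactant end to the product end. I need two conventions for that. Unless something else is named, an energy here is an electronic energy at B3LYP-D3(BJ)/def2-SVP in the gas phase, and a barrier is counted from the minimum at the reactant end of the path. By bond order is meant the Wiberg bond order in the IAO basis.

I watch the two bonds that must break, C2-N9 and C8-N3. I take a point on the climb. 25% into the stretch of the path in which the bonds change, the electronic energy at B3LYP-D3(BJ)/def2-SVP in the gas phase stands at 10.6 kcal/mol above the minimum at the reactant end of the path; C2-N9 is 1.80 Å long (bond order 0.64), C8-N3 is 1.80 Å long (0.64).

Next question: where is the top of the climb? The transition state lies at 29% of the stretch of the path in which the bonds change. How high is it? The calculation gives a barrier of 10.9 kcal/mol in electronic energy above the minimum at the reactant end of the path at B3LYP-D3(BJ)/def2-SVP in the gas phase. Beside it stands a barrier of 13.7 kcal/mol in electronic energy above the minimum at the reactant end of the path at ωB97M-V/def2-TZVP//B3LYP-D3(BJ)/def2-SVP in the gas phase.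

Now the barrier figure. The blind forecast of 30.0 kcal/mol for the barrier in electronic energy above the minimum at the reactant end of the path at B3LYP-D3(BJ)/def2-SVP in the gas phase was 19.1 kcal/mol too high.

Then the position of the saddle point. The blind forecast that the transition state would be early holds: judged by how far the bond changes have come, the transition state is early.

Do the two carbon-nitrogen bonds part one after the other? I compare them at the saddle point. At the transition state, C8-N3 and C2-N9 are about equally far along. I compare them along the stretch as well. C2-N9 is half changed at 36% of the stretch of the path in which the bonds change, and C8-N3 is half changed at 36% of that stretch. On the sequence, the blind forecast that C2-N9 would change before C8-N3 along the path does not hold: along the path C8-N3 and C2-N9 change together.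

How many stages does the path have? The forecast that the path would run in one stage holds: the path has a single stage.

Now I cross the saddle point. The same two bonds are what I look at, with the energy beside them. 96% into the stretch of the path in which the bonds change, the electronic energy at B3LYP-D3(BJ)/def2-SVP in the gas phase stands at 19.4 kcal/mol below the minimum at the reactant end of the path; C2-N9 is 2.51 Å long (bond order 0.05), C8-N3 is 2.50 Å long (0.06). At 96% of that stretch the path is not yet at its end: the energy there lies 12.0 kcal/mol above the minimum at the product end of the path. The whole step has a reaction energy in electronic energy between the minima at the two ends of the path at B3LYP-D3(BJ)/def2-SVP in the gas phase that comes to -31.4 kcal/mol. On the same geometries the more reliable ωB97M-V/def2-TZVP gives this step a reaction energy of -36.6 kcal/mol.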